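Across `CC(=O)[C:9](C)=[N+:4]=[N-:6].FC(F)(F)[N:5]=[CH2:7]>>CC(=O)[C@@:9]1(C)[N:4]=[N:6][N:5](C(F)(F)F)[CH2:7]1`, the bonds that have to be made are C9-C7 and N6-N5, and the double bonds to be given up are C9-N4 and C7-N5. As drawn, from left to right, this step is a 1,3-dipolar cycloaddition of a diazo compound to an imine. The diazo compound `CC(=O)[C:9](C)=[N+:4]=[N-:6]` has its terminal nitrogen N6 joined to N4, and N4 joined to C9; as drawn, N4 bears the formal positive charge and N6 the formal negative one. Besides N4, C9 bears a methyl group and an acetyl group, whose carbonyl carbon is bonded directly to C9. The imine `[CH2:7]=[N:5]C(F)(F)F` has a methylene end, C7, double-bonded to N5, and N5 bears a trifluoromethyl group. The product side holds one molecule, `CC(=O)[C@:9]1(C)[CH2:7][N:5](C(F)(F)F)[N:6]=[N:4]1`, with a five-membered ring of C9, N4, N6, N5 and C7. The new bond C9-C7 joins the diazo carbon to the methylene end, and the new bond N6-N5 joins the terminal nitrogen of the diazo group to the imine nitrogen. C9-N4 drops to a single bond, and C7-N5 drops to a single bond. The formal charges on N4 and N6 are gone in the product. C9 there has four different groups, methyl, acetyl, N4 and C7, and the product is drawn with one configuration at that centre. One set of geometries, optimised at B3LYP-D3(BJ)/def2-SVP, serves both levels; each reaction energy is taken between the separate, relaxed molecules of the two sides; the energies are electronic, in the gas phase. At M06-2X/def2-TZVP this step's reaction energy is -18.8 kcal/mol; at ωB97M-V/def2-TZVP it is -23.0 kcal/mol; the shift is -4.2 kcal/mol. For this class (69 counted steps), the same change of level shifts the reaction energy by -3.7 kcal/mol in the median, by -4.2 kcal/mol to -2.9 kcal/mol in eight of ten; this step is not among those counted; it lies at the lower end of that span. With a further step of this class in hand, the class's rule gives that step's reaction energy at ωB97M-V/def2-TZVP as the one at M06-2X/def2-TZVP less 3.7 kcal/mol, with a margin of 0.8 kcal/mol (how far that span reaches from its median); the margin tells how well the one level can stand in for the other in this class, not how accurate either is. Worked on this step, -18.8 kcal/mol less 3.7 kcal/mol makes -22.5 kcal/mol; the calculation at ωB97M-V/def2-TZVP has -23.0 kcal/mol; the two values lie 0.5 kcal/mol apart, inside the margin; if the 3.7 kcal/mol is left out, the gap comes to 4.2 kcal/mol.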